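Look at the bonds of `C/C(CC#N)=[C:3]1\[CH2:4][C:9](=O)[O:5]1`: you can break C4-C3 and C9-O5, or you can break C4-C9 and O5-C3. Hold those two pairs apart in your head before you go on. The ring has four members, and each pair is two opposite sides of it. Outside the ring, C3 carries a double bond to a carbon that holds a methyl group and a methylene bearing the cyano group. That outer double bond stays in place on both paths, and the cyano group is untouched as drawn.

What comes of the pair C4-C3 and C9-O5? That is the loss of a ketene: `C/C(CC#N)=[C:3]1\[CH2:4][C:9](=O)[O:5]1>>CC(CC#N)=[C:3]=[O:5].O=[C:9]=[CH2:4]`. C3 keeps O5 and C9 keeps C4, leaving `CC(=[C:3]=[O:5])CC#N` and `[CH2:4]=[C:9]=O`. Here O5-C3 rises to a double bond and C4-C9 rises to a double bond. And the pair C4-C9 and O5-C3? That is the loss of carbon dioxide: `C/C(CC#N)=[C:3]1\[CH2:4][C:9](=O)[O:5]1>>CC(CC#N)=[C:3]=[CH2:4].O=[C:9]=[O:5]`. C3 keeps C4 and C9 keeps O5, leaving `[CH2:4]=[C:3]=C(C)CC#N` and `O=[C:9]=[O:5]`. Here C4-C3 rises to a double bond and C9-O5 rises to a double bond. You see the neat exchange: the bonds that one path breaks are the bonds that the other path doubles.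

So three things are open. How far have the breaking bonds come at each transition state? How high is each barrier above the common start? Do those barriers separate the two paths?

Take the ketene path to its saddle point. The optimised structure has C4-C3 at 1.64 Å and C9-O5 at 2.46 Å at the transition state of the loss of a ketene path. How far have those bonds come? The bond orders are of Wiberg's kind, in the IAO basis, at B3LYP-D3(BJ)/def2-SVP. On that measure, on average the two breaking bonds stand at 57% of their change in bond order at the transition state of the loss of a ketene path. Now walk the other path to its saddle point. There the calculation has C4-C9 at 1.79 Å and O5-C3 at 2.15 Å at the transition state of the loss of carbon dioxide path, and on average the two breaking bonds stand at 61% of their change in bond order.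

Now for the heights. Barriers are counted from the reactant at its lowest located minimum; unless something else is named they are given in electronic energy, in the gas phase, at ωB97M-V/def2-TZVP//B3LYP-D3(BJ)/def2-SVP. How high does each path go? The barrier in electronic energy above the reactant at its lowest located minimum at ωB97M-V/def2-TZVP//B3LYP-D3(BJ)/def2-SVP in the gas phase on the loss of a ketene path, 50.4 kcal/mol, and that on the loss of carbon dioxide path, 51.0 kcal/mol, are about the same. Put as a gap, the barrier in electronic energy above the reactant at its lowest located minimum at ωB97M-V/def2-TZVP//B3LYP-D3(BJ)/def2-SVP in the gas phase of the loss of carbon dioxide path and that of the loss of a ketene path lie 0.6 kcal/mol apart, which counts as about the same. Which path can you name, then? The loss of a ketene path and the loss of carbon dioxide path lie too close to name a winner.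

Turn now to the two saddle points themselves. Which of the two breaking bonds has come further on each path? At the transition state of the loss of a ketene path, C9-O5 is further along than C4-C3, and at the transition state of the loss of carbon dioxide path, O5-C3 is further along than C4-C9. How evenly do the two bonds share the change? The synchronicity at the transition state of the loss of carbon dioxide path, 0.69, is larger than that at the transition state of the loss of a ketene path, 0.47. And where does each saddle point sit along its own path? The transition state of the loss of a ketene path is central, while the transition state of the loss of carbon dioxide path is late.

What about the two product sides? The reaction energy in electronic energy between the separate, relaxed molecules of the two sides at ωB97M-V/def2-TZVP//B3LYP-D3(BJ)/def2-SVP in the gas phase on the loss of a ketene path, 31.9 kcal/mol, is higher than that on the loss of carbon dioxide path, 1.6 kcal/mol. Last, set this pair beside the barriers you already have: the barrier in electronic energy above the reactant at its lowest located minimum at B3LYP-D3(BJ)/def2-SVP in the gas phase on the loss of a ketene path, 48.6 kcal/mol, is higher than that on the loss of carbon dioxide path, 47.1 kcal/mol.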